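Which bonds have to be made and broken in `CC(C)(C)[C:3](/[CH:5]=[N:7]/C)=[N+:2]=[N-:8]>>CC(C)(C)[c:3]1[cH:5][n:7](C)[n:8][n:2]1`?

As drawn, from left to right, this step is a ring closure of an alpha-diazoimine to a 1,2,3-triazole.

One bond is new: N7-N8 forms, and it joins the imine nitrogen to the terminal nitrogen of the diazo group. No bond breaks, and no atom leaves its partner.

What is the molecule on the left? It is an open chain. C3 carries the diazo group, with N2 bound directly to C3 and N8 at the outer end; N2 bears the formal positive charge and N8 the formal negative charge. C3 also bears a tert-butyl group and is bonded to C5, the imine carbon, which carries one hydrogen. N7, the imine nitrogen, carries a methyl group.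

What is the molecule on the right? It is a neutral five-membered ring of C3, C5, N7, N8 and N2, with its three nitrogens in a row. The methyl group stands on N7, the hydrogen on C5 and the tert-butyl group on C3.

What happens to the drawn bonds of the chain? With the ring written in alternating single and double bonds, N7-C5 and C3-N2 drop to single bonds and C5-C3 rises to a double bond.

Reaction energies are differences between the reactant and the product, each at its lowest located minimum; all energies are electronic energies in the gas phase; both levels are run on one set of geometries, from B3LYP-D3(BJ)/def2-SVP.

For this step the calculation gives a reaction energy of -23.2 kcal/mol at B3LYP-D3(BJ)/def2-SVP and of -29.2 kcal/mol at ωB97M-V/def2-TZVP: the reaction energy shifts by -6.0 kcal/mol.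

Within the class, over 92 counted steps, the median shift is -4.5 kcal/mol and eight of ten fall between -5.7 kcal/mol and -3.9 kcal/mol; among those counted, this step lies under that span.

Given a further step of the class, take 4.5 kcal/mol off its reaction energy at B3LYP-D3(BJ)/def2-SVP to estimate the one at ωB97M-V/def2-TZVP, allowing 1.2 kcal/mol (how far the span above reaches from its median); such a margin covers the move from one level to the other and says nothing of the error left at the second.

Worked on this step, -23.2 kcal/mol less 4.5 kcal/mol makes -27.7 kcal/mol, against -29.2 kcal/mol at ωB97M-V/def2-TZVP; the difference, 1.5 kcal/mol, is outside the margin.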